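`CC(C)/[CH:2]=[S+:1]/[O-:8].C/[CH:5]=[CH:3]/CC#N`

We begin with the ring of five reacting atoms, C2, S1, O8, C3 and C5, and we put the whole step on the board: `CC(C)/[CH:2]=[S+:1]/[O-:8].C/[CH:5]=[CH:3]/CC#N>>CC(C)[C@H:2]1[S:1][O:8][C@@H:3](CC#N)[C@@H:5]1C`. The step drawn here, read from left to right, is a 1,3-dipolar cycloaddition of a sulfine (a thiocarbonyl oxide) to an alkene. This sulfine has two forms, and this step starts from the one with the larger group on carbon across from the oxygen; its barrier and reaction energy count from that form alone.

Let us read the drawing. C2 carries an isopropyl group and is joined to S1 by a double bond; S1 bears the formal positive charge and O8 the formal negative one. On the alkene, C5 carries a methyl group and C3 a cyanomethyl group. Two bonds form, C2-C5 and O8-C3, and they close the ring through S1. C2-S1 drops to a single bond, and C5-C3 drops to a single bond. The transition state is exo, with the methyl group as the reference.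

Now we turn to the height of this one saddle point. How high is it? From which starting point do we count it? How far does the number move when the method changes on the same structures? And what happens to it in a continuum solvent?

The setting, unless another is named: electronic energy, ωB97M-V/def2-TZVP//B3LYP-D3(BJ)/def2-SVP, the gas phase, with a barrier measured from the separated molecules. This saddle point carries a barrier of 19.3 kcal/mol at ωB97M-V/def2-TZVP//B3LYP-D3(BJ)/def2-SVP in the gas phase, in electronic energy, above the separated molecules.

The reactant side offers us two zeros: the separated molecules and the complex that the two partners form. The second zero gives a barrier of 25.3 kcal/mol at ωB97M-V/def2-TZVP//B3LYP-D3(BJ)/def2-SVP in the gas phase, in electronic energy, above the complex of the two partners. How far apart do the two zeros lie for the method that supplied the structures? Counted from the complex of the two partners the barrier in electronic energy at B3LYP-D3(BJ)/def2-SVP in the gas phase is 10.0 kcal/mol higher than counted from the separated molecules. The depth of the complex is no sharp number here: in a double-zeta basis close partners borrow each other's basis functions, and that lowers both the complex and the transition state by a few kcal/mol against the separated molecules.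

Now we keep the structures and change the method. One set of structures, the saddle point and the minima on both sides as optimised at B3LYP-D3(BJ)/def2-SVP, gives a barrier in electronic energy above the separated molecules in the gas phase of 8.1 kcal/mol at B3LYP-D3(BJ)/def2-SVP, 11.5 kcal/mol at M06-2X/6-31G(d), 13.2 kcal/mol at ωB97X-D/def2-SVP, 21.8 kcal/mol at ωB97X-D/def2-TZVP and 19.3 kcal/mol at ωB97M-V/def2-TZVP. We take each shift in turn. From B3LYP-D3(BJ)/def2-SVP to M06-2X/6-31G(d)//B3LYP-D3(BJ)/def2-SVP the barrier, counted from the separated molecules, rises by 3.4 kcal/mol; both barriers are in electronic energy in the gas phase. The next method is a range-separated one in the same small basis. From B3LYP-D3(BJ)/def2-SVP to ωB97X-D/def2-SVP//B3LYP-D3(BJ)/def2-SVP the barrier, counted from the separated molecules, rises by 5.1 kcal/mol; both barriers are in electronic energy in the gas phase. Then we enlarge the basis. From B3LYP-D3(BJ)/def2-SVP to ωB97X-D/def2-TZVP//B3LYP-D3(BJ)/def2-SVP the barrier, counted from the separated molecules, rises by 13.7 kcal/mol; both barriers are in electronic energy in the gas phase.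

Last comes the medium. Going from the gas phase to a conductor-like polarizable continuum model of acetonitrile at B3LYP-D3(BJ)/def2-SVP, in electronic energy, raises the barrier, counted from the separated molecules, by 2.0 kcal/mol. Beside that entry we place a second model of the same solvent: going from the gas phase to the SMD (solvation model based on density) continuum model of acetonitrile at B3LYP-D3(BJ)/def2-SVP, in electronic energy, raises the barrier, counted from the separated molecules, by 2.2 kcal/mol. A different solvent comes next: going from the gas phase to the SMD (solvation model based on density) continuum model of toluene at B3LYP-D3(BJ)/def2-SVP, in electronic energy, raises the barrier, counted from the separated molecules, by 1.9 kcal/mol.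

Where does the step lead? The ring closes in `CC(C)[C@H]1SO[C@@H](CC#N)[C@@H]1C`. The step has a reaction energy of -29.8 kcal/mol at ωB97M-V/def2-TZVP//B3LYP-D3(BJ)/def2-SVP in the gas phase, in electronic energy, between the minima at the two ends of the path. The same step has a reaction energy of -34.8 kcal/mol at B3LYP-D3(BJ)/def2-SVP in the gas phase, in electronic energy, between the minima at the two ends of the path.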